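Which bonds have to be made, and which broken, between the labelled atoms of `[CH:1]#[N+:2][S-:5].C[C:6](C)=[CH:4]c1ccc(Br)cc1>>C[C:6]1(C)[CH:1]=[N:2][S:5][C@@H:4]1c1ccc(Br)cc1`? As drawn, from left to right, this step is a 1,3-dipolar cycloaddition of a nitrile sulfide to an alkene.

Start on the left side. You have the nitrile sulfide `[CH:1]#[N+:2][S-:5]`: C1 carries one hydrogen and a triple bond to N2, N2 carries the positive formal charge, and S5 carries the negative one. Its partner is the alkene `C[C:6](C)=[CH:4]c1ccc(Br)cc1`: C6 bears two methyl groups, while C4 bears one hydrogen and a phenyl ring with bromine in the para position.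

What is new on the right? Two bonds form, C1-C6 and S5-C4. Is any bond gone? None breaks outright: C6-C4 drops to a single bond, and C1-N2, triple on the left, is drawn double on the right.

What do you get? The product `C[C:6]1(C)[CH:1]=[N:2][S:5][C@@H:4]1c1ccc(Br)cc1` is drawn with no formal charges. It is a five-membered ring of three carbons, one nitrogen and one sulfur. And what is new at C4? It is now a stereocentre, drawn with one defined configuration.

Reaction energies are differences between the separate, relaxed molecules of the two sides; all energies are electronic energies in the gas phase; both levels are run on one set of geometries, from B3LYP-D3(BJ)/def2-SVP. The reaction energy of this step is -43.3 kcal/mol at B3LYP-D3(BJ)/def2-SVP, -40.2 kcal/mol at B3LYP-D3(BJ)/def2-TZVP; the shift is +3.1 kcal/mol. Among the 792 steps counted for this class, the median shift is +3.6 kcal/mol, with eight of ten between +2.7 kcal/mol and +4.7 kcal/mol; this step is among those counted and lies inside that span. With a further step of this class in hand, the estimate of the reaction energy at B3LYP-D3(BJ)/def2-TZVP is the value at B3LYP-D3(BJ)/def2-SVP plus 3.6 kcal/mol, with a margin of 1.1 kcal/mol, that span's farthest reach from its median; what the margin covers is the shift's spread among the counted steps, not the error of either level. Worked on this step, -43.3 kcal/mol plus 3.6 kcal/mol makes -39.7 kcal/mol; at B3LYP-D3(BJ)/def2-TZVP the calculation gives -40.2 kcal/mol; 0.5 kcal/mol apart, inside the margin. On the same geometries the more reliable ωB97M-V/def2-TZVP gives this step a reaction energy of -51.2 kcal/mol.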